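Start at the reactant end of the path, before any bond has started to change. What do you have in front of you? The whole step as drawn is `CC(C)[N:7]([C:2](C)=[O:3])[Si:9](C)(C)C>>CC(C)/[N:7]=[C:2](\C)[O:3][Si:9](C)(C)C`. The left side is `CC(=O)N(C(C)C)[Si](C)(C)C` and the right side is `C/C(=N\C(C)C)O[Si](C)(C)C`. As drawn, from left to right, this step is a 1,3-shift of a silyl group from nitrogen to oxygen.

Now read the reactant atom by atom. Which groups sit on N7? There are three: an isopropyl group, the carbonyl carbon C2 and the silicon Si9. And on C2? It carries a methyl group, and it is joined to N7 by a single bond and to O3 by a double bond. O3 has C2 as its one neighbour. Si9 carries three methyl groups, which makes it a trimethylsilyl group, and its fourth bond goes to N7. You are looking at an acetamide whose nitrogen bears an isopropyl group and a trimethylsilyl group. It has no N-H bond, and no atom in it bears a formal charge.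

Which bonds have to change? Compare the two drawings. On the right, Si9 sits on O3. Si9-O3 forms as a new bond, and Si9-N7 breaks. Those are the two bonds that the silyl group exchanges. The drawing changes in a second place as well. N7-C2 rises to a double bond. C2-O3 drops to a single bond.

What stays in place? The methyl group stays on C2, the isopropyl group stays on N7, and the three methyl groups stay on Si9. Nothing enters and nothing leaves, and the right side holds the same atoms as the left.

What does the product look like at the same atoms? N7 now has two neighbours, the isopropyl carbon and C2. C2 still has three: the methyl carbon, N7 and O3. O3 now links C2 to Si9, and no atom in the product bears a formal charge either. The atoms to watch along the path are Si9, N7, C2 and O3. Keep the chain in view: N7 is joined to C2, and C2 is joined to O3, so the silicon passes from one end of that chain to the other.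

How far a bond has come means the share that it has made of its change in Wiberg bond order between the path's two ends; energies are electronic, at B3LYP-D3(BJ)/def2-SVP, in the gas phase, counted from the minimum at the reactant end of the path. This step's barrier is 14.7 kcal/mol and its reaction energy +0.2 kcal/mol. At the saddle point Si9-O3 measures 1.98 Å (bond order 0.41) and Si9-N7 measures 2.07 Å (bond order 0.45). There the two forming and breaking bonds have come 49% of their way on the mean; in its class, 162 steps computed alike, the median is 52% and eight of ten lie between 48% and 54%: this step lies at the lower edge of that span, within a point of its end. Up to a reaction energy of +4.6 kcal/mol, their median, these steps make up the less uphill half, with saddle points at a median of 50%; the other half at 53%: 3 points apart, the less uphill half the less far along, but step by step the tie is weak (a correlation of +0.47 between reaction energy and progress; under +0.50): in this class the two halves do not part clearly; this step is of the less uphill half. Beside two other classes computed alike, from the most downhill on, each with its median reaction energy and the median of how far the bonds have come at its saddle points: an oxidation of a sulfide or thiophene at sulfur by a peracid, 80 steps: -41.9 kcal/mol, 26%; a 1,3-dipolar cycloaddition of an azide to an alkene, 507 steps: -20.3 kcal/mol, 35%; this step's class, 162 steps: +4.6 kcal/mol, 52%. In this step's class the bonds have come within 4 points of the class's median in eight of ten or more of the steps: so much to allow for on a next step of the class. At the more reliable ωB97M-V/def2-TZVP the median reaction energy for the oxidation of a sulfide or thiophene at sulfur by a peracid would be about -52 kcal/mol in place of -41.9 kcal/mol.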